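Which bonds change in this step, and how far apart do the two values of its barrier stand?

Start with what the drawing holds: `C[O:9][C:1](C)(C)[C:7](C)(N)[C:5]#N>>C[C:7](N)=[C:1](C)C.C[O:9][C:5]#N`. In the reactant `C[O:9][C:1](C)(C)[C:7](C)(N)[C:5]#N`, C1 and C7 are neighbours, and neither bears a hydrogen. C1 carries the methoxy oxygen O9 and two methyl groups. C7 carries a methyl group, an amino group and the cyano group, whose carbon is C5. Oxygen O9 has two bonds, one to C1 and one to its own methyl carbon. A class here gathers steps in which the same bonds change; in this step a carbon-oxygen bond forms, a carbon-carbon bond breaks, a carbon-oxygen bond breaks and a carbon-carbon single bond becomes a double bond; its fellow members are steps that start from one molecule, from two public data sets, recomputed here. The class takes in which changing bonds share an atom and leaves out all else in a structure; in size the members go up to 10 non-hydrogen atoms.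

Now put labels on those changes, reading them straight from the two sides of the arrow. Two bonds break, and each joins one carbon of the pair to a group outside it: C1-O9 ties the pair to the methoxy group, and C7-C5 ties it to the cyano group. One bond forms, O9-C5, and it runs between those same two groups. The fourth change lies inside the pair, where C1-C7 rises to a double bond. All four bonds link the same four atoms, and at the saddle point C1, C7, C5 and O9 form a ring of four atoms. One molecule enters the step and two come out of it. The first is the enamine `C[C:1](C)=[C:7](C)N`, in which C1 now bears two methyl groups and a double bond to C7, and C7 bears its methyl and amino groups and that double bond. The second is methyl cyanate, `C[O:9][C:5]#N`, in which C5 now bears O9 beside its triple bond to nitrogen.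

One level throughout, B3LYP-D3(BJ)/def2-SVP, geometries and harmonic frequencies included; 298.15 K, an ideal gas at 1 atm; in this class one molecule passes through the saddle point; each barrier is taken from the minimum at the reactant end of the path. Zero-point energy, thermal enthalpy and entropy all change on the way up; the first two changes, and minus the temperature times the third, make the electronic barrier a free energy of activation. -3.4 kcal/mol: that is the correction of this step, whose barrier is 65.2 kcal/mol in electronic energy and 61.8 kcal/mol in free energy. Taken alone the entropy term amounts to -1.0 kcal/mol; with one molecule, translation is kept and rotation nearly so, and what changes is vibration. 325 of this class's steps give a median correction of -2.8 kcal/mol; their middle four fifths span -4.6 kcal/mol to -1.5 kcal/mol; the step told here lies inside that range. A margin of 1.8 kcal/mol around the electronic barrier less 2.8 kcal/mol took in at least four in five of these steps: keep it for a further step. Here: 65.2 kcal/mol less 2.8 kcal/mol leaves 62.4 kcal/mol, against 61.8 kcal/mol computed: 0.6 kcal/mol apart, inside the margin. This step's electronic barrier is better taken from ωB97M-V/def2-TZVP, which on the same geometries gives 72.8 kcal/mol.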